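In `C/[N+:7]([CH2-:6])=[CH:9]/[C:8](C)=O`, C6 is a methylene end with the formal negative charge, N7 carries the formal positive charge and a methyl group, and C9 stands joined to N7 by a double bond. C9 also bears an acetyl group, whose carbonyl carbon is C8. In `COC(=O)O[CH:3]=[CH2:5]`, C3 and C5 make up the double bond. C3 bears the oxygen of the methoxycarbonyloxy group, and C5 is a methylene end with no other group on it.

The drawn product is `COC(=O)O[C@H:3]1[C@H:9]([C:8](C)=O)[N:7](C)[CH2:6][CH2:5]1`. N7 keeps its methyl group there and has no formal charge. C9 keeps the acetyl group, C3 keeps the methoxycarbonyloxy group, and C6 and C5 are both methylene groups.

As drawn, from left to right, this step is a 1,3-dipolar cycloaddition of an azomethine ylide to an alkene.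

The labels say which ends meet. Two bonds form, C9-C3 and C6-C5, and C3-C5 and N7-C9 each drop to a single bond. The drawn product holds a saturated ring of five atoms, four carbons and one nitrogen. The transition state followed in the calculation is endo, with the acetyl carbonyl group s-cis to the N7-C9 double bond. The path has a single stage.

Energies along this path need a common footing. Unless something else is named, barriers are counted from the complex of the two partners and given in electronic energy, in the gas phase, at B3LYP-D3(BJ)/def2-SVP. For the bonds, charges are IAO charges and bond orders are Wiberg bond orders in the IAO basis.

Where does the transition state lie? The transition state is reached at 38% of the stretch of the path in which the bonds change. Look there at C9, C3, C6 and C5: the point at 38% of the stretch of the path in which the bonds change has an electronic energy at B3LYP-D3(BJ)/def2-SVP in the gas phase of 7.9 kcal/mol above the complex of the two partners, with 2.46 Å for C9-C3 (bond order 0.24), 2.22 Å for C6-C5 (0.37).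

How far have the two forming bonds come at that saddle point, taken on average? At the transition state the two forming bonds stand, on average, at 30% of their change in bond order; under 40% counts as early and over 60% as late, so it is early; the per cent of the stretch measures something else, the place on the way.

How high is the climb from the two partners to the transition state? The calculation gives a barrier of 7.9 kcal/mol in electronic energy above the complex of the two partners at B3LYP-D3(BJ)/def2-SVP in the gas phase. Beside it stands a barrier of 10.1 kcal/mol in electronic energy above the complex of the two partners at ωB97M-V/def2-TZVP//B3LYP-D3(BJ)/def2-SVP in the gas phase.

What do C9-C3 and C6-C5 look like close to the end of the stretch in which the bonds change? The point at 98% of the stretch of the path in which the bonds change has an electronic energy at B3LYP-D3(BJ)/def2-SVP in the gas phase of 30.8 kcal/mol below the complex of the two partners, with 1.76 Å for C9-C3 (bond order 0.85), 1.58 Å for C6-C5 (0.97). From the point at 98% of that stretch the energy has 8.4 kcal/mol yet to fall to the minimum at the product end of the path. The full path carries a -39.2 kcal/mol reaction energy in electronic energy between the minima at the two ends of the path at B3LYP-D3(BJ)/def2-SVP in the gas phase. For steps of this kind the more reliable ωB97M-V/def2-TZVP puts the reaction energy about 9 kcal/mol lower than B3LYP-D3(BJ)/def2-SVP does, which would make it about -48 kcal/mol for this step.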